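`[H]/N=[C:5]1/[N:4]=[CH:2]C/[C:7]1=N\[H]`

Bonds to make and break: C7-C2 and C5-C7, in `[H]/N=[C:5]1/[N:4]=[CH:2]C/[C:7]1=N\[H]>>[H]/N=[C:7]1\C[CH:2]1[N:4]=[C:5]=N`. This step is classed by the bonds that change in it: a carbon-carbon bond forms, a carbon-carbon bond breaks, a carbon-nitrogen single bond becomes a double bond and a carbon-nitrogen double bond becomes a single bond; the other members are steps that start from one molecule, taken from two public data sets and computed anew, that share this pattern. Membership goes by the changing bonds and by which of them share an atom, not by what else the molecule bears; the largest member has 10 non-hydrogen atoms.

The reactant is one five-membered ring, running C5, N4, C2, an unlabelled methylene carbon, C7 and back to C5. C5 and C7 are neighbours in that ring, and each carries an exocyclic imine group whose nitrogen bears one hydrogen. N4 is the ring nitrogen, with a single bond to C5 and a double bond to C2. C2 carries one hydrogen and is bonded to the methylene carbon, and C7 is bonded to that same methylene carbon on the other side. In the step, C7-C2 forms, C5-C7 breaks, C5-N4 rises to a double bond and C2-N4 drops to a single bond. At the saddle point the reacting atoms C5, C7, C2 and N4 make a ring of four atoms. The product, `[H]/N=[C:7]1\C[CH:2]1[N:4]=[C:5]=N`, is new in two places: a three-membered carbon ring of C7, C2 and the methylene carbon, and a carbodiimide chain on C2. In that chain N4 is singly bonded to C2 and doubly bonded to C5. C5 now stands outside any ring and bears two double bonds, one to N4 and one to its imine nitrogen. C7 now bears C2 in place of C5.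

B3LYP-D3(BJ)/def2-SVP for energies, geometries and harmonic frequencies alike, an ideal gas at 298.15 K and 1 atm; in this class one molecule passes through the saddle point, and barriers count from the minimum at the reactant end of the path. Three terms lead from the electronic barrier to the free energy of activation: zero-point energy, thermal enthalpy, and minus the temperature times the entropy, each as a change. In electronic energy the barrier is 91.1 kcal/mol, in free energy 87.0 kcal/mol: this step's correction comes to -4.1 kcal/mol. By itself the entropy term is -0.7 kcal/mol: on one molecule's way to the saddle point, translation and nearly all rotation stay as they were. 139 of this class's steps give a median correction of -2.2 kcal/mol; their middle four fifths span -4.0 kcal/mol to -0.6 kcal/mol; the step told here lies under that range. For a further step of the class: its electronic barrier less 2.2 kcal/mol, margin 1.8 kcal/mol: enough in at least four of five counted steps. The rule's answer for this step is 88.9 kcal/mol, the calculated barrier 87.0 kcal/mol; they part by 1.9 kcal/mol: outside the margin.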